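What does the barrier of this step come to in two kinds of calculation on one set of geometries, and what do I allow for on a next step of its kind?

Take the groups on and next to the reacting atoms as they are drawn: `C[C:2](C)=[CH:1]C[C:6](C)(O)[CH:5]=O>>C[C:2](C)([CH:5]=O)[CH:1]1C[C:6]1(C)O`. Its class: steps of two public data sets, computed anew, in which bonds between the same elements form, break and change their order in the same pattern. The reactant is an open chain with one carbon-carbon double bond and one aldehyde group. C2 is the alkene carbon that carries two methyl groups. C1, its partner in the double bond, carries one hydrogen and a methylene group. That methylene group links C1 to C6. C6 bears a methyl group, a hydroxyl group and the aldehyde carbon C5, and it has no hydrogen. C5 bears one hydrogen and a double bond to oxygen, and the aldehyde group is drawn on both sides of the reaction.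

Four carbons react: C1, C2, C5 and C6. Every hydrogen stays on the atom that bears it as drawn. Two bonds form and one breaks. C6-C5 breaks, and the aldehyde carbon is lost from the carbon with the hydroxyl group. C2-C5 forms, a new bond from the aldehyde carbon to the carbon with the two methyl groups. C6-C1 forms across the methylene group. C2-C1 drops to a single bond. At the saddle point the reacting atoms form a ring of four atoms, in the sequence C1, C2, C5, C6.

The product holds a new three-membered ring of C1, C6 and the methylene carbon, with the methyl and hydroxyl groups on C6. Outside that ring, C2 now bears the aldehyde group beside its two methyl groups.

Electronic energies in the gas phase, barriers from the minimum at the reactant end of the path; both levels on geometries from B3LYP-D3(BJ)/def2-SVP. From B3LYP/def2-SVP to B3LYP-D3(BJ)/def2-SVP this step's barrier goes from 68.9 kcal/mol to 68.3 kcal/mol: by -0.6 kcal/mol. Among the 256 steps of its class computed alike the median move is -0.5 kcal/mol; between -1.8 kcal/mol and +0.2 kcal/mol lie eight of ten: this step lies inside that span. Between B3LYP/def2-SVP and B3LYP-D3(BJ)/def2-SVP the class's median move is small, -0.5 kcal/mol: on a next step of this class computed alike it is the allowance that counts: 1.3 kcal/mol around the barrier at B3LYP/def2-SVP with the median added, as in eight of ten or more of these steps. For this step too the sum came within the allowance: 68.4 kcal/mol, 0.1 kcal/mol from its barrier at B3LYP-D3(BJ)/def2-SVP; with nothing added the two barriers lie 0.6 kcal/mol apart; this step is itself among the 256 steps counted.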